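Which groups sit on or next to the reacting atoms? The reaction as drawn is `COC(=O)[C:7]#[N+:8][N-:6]C.N#C/[CH:2]=[CH:4]\C#N>>COC(=O)[C:7]1=[N:8][N:6](C)[C@@H:4](C#N)[C@H:2]1C#N`. The step drawn here, read from left to right, is a 1,3-dipolar cycloaddition of a nitrile imine to an alkene.

What does the first reactant bring? Its reacting part is a chain of three atoms, C7, N8 and N6. C7 carries the methyl ester group and N6 carries a methyl group. N8 stands between them and carries no group of its own. As drawn, N8 has a formal positive charge and N6 a formal negative charge. C7-N8 is drawn as a triple bond and N6-N8 as a single bond.

What does the second reactant bring? It brings one carbon-carbon double bond, C2-C4. Each of these two carbons carries one hydrogen and one cyano group.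

Which bonds join the two molecules? Two bonds form: C7-C2 and N6-C4. One links the ester-bearing carbon to an alkene carbon, and the other links the methyl-bearing nitrogen to the second alkene carbon. At the saddle point the reacting atoms form a ring of five atoms.

Which drawn bonds change within each molecule? C7-N8 drops to a double bond. C2-C4 drops to a single bond. The ester group, the methyl group on N6 and both cyano groups stay attached to the atoms that carry them in the reactants.

What is new in the product? The product `COC(=O)[C:7]1=[N:8][N:6](C)[C@@H:4](C#N)[C@H:2]1C#N` holds a new five-membered ring of C7, N8, N6, C4 and C2, and it is drawn uncharged. C2 and C4 are now stereocentres, each with its hydrogen and its cyano group.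

Electronic energies in the gas phase, barriers from the complex of the two partners; both levels on geometries from B3LYP-D3(BJ)/def2-SVP. Counted from the separated molecules this step's barrier at M06-2X/def2-TZVP is 2.1 kcal/mol: the two first bind to a complex 5.8 kcal/mol below them, and it is from that complex that the climb to the saddle point starts; so the barriers here count from it.

This step's barrier reads 7.9 kcal/mol at M06-2X/def2-TZVP and 6.8 kcal/mol at ωB97M-V/def2-TZVP, a move by -1.1 kcal/mol. Its class, 285 steps computed alike, has a median of -1.0 kcal/mol for that change, with eight of ten from -1.4 kcal/mol to -0.5 kcal/mol: this step lies inside that span. The barrier at M06-2X/def2-TZVP with the class's median added came within 0.5 kcal/mol of the barrier at ωB97M-V/def2-TZVP in eight of ten or more of these steps: allow for as much on a next step of the class. For this step too the sum came within the allowance: 6.9 kcal/mol, 0.1 kcal/mol from its barrier at ωB97M-V/def2-TZVP; taken as it is, the barrier at M06-2X/def2-TZVP misses that at ωB97M-V/def2-TZVP by 1.1 kcal/mol; this step is itself among the 285 steps counted.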